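A: Read the reactant `[H]/N=C(/C)[CH:7]([CH3:2])[CH:4](O)/[CH:1]=[N:6]/[H]` as drawn. C7 carries the methyl carbon C2, a ketimine group and C4. C4 bears a hydroxyl group and sits next to the aldimine, the C1 to N6 double bond.

B: And the products?

A: `[H]/N=C(/C)[CH:7]=[CH2:2]` and `O/[CH:4]=[CH:1]/[NH2:6]`. So N6-H2 forms, while C2-H2 and C7-C4 break. The reacting atoms N6, C1, C4, C7, C2 and H2 make a ring of six atoms.

B: What would one expect without a computer?

A: The forecaster reasoned that the parent hydrocarbon version of this cleavage has a high barrier. It expected the imine nitrogen to bind H2 well, and it expected the hydroxyl group on C4 and the ketimine group on C7 to ease the cleavage. Against that, the forecaster thought that an unactivated methyl hydrogen and the splitting of one molecule into two would cost energy.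

B: The geometry?

A: The forecaster pictured H2 near the middle between carbon and nitrogen, or a little beyond. The forecaster judged that C7-C4 should be weakened by the substituents at both its carbons and should be clearly stretched. Since the methyl hydrogen is not acidic, the forecaster expected C7-C4 to be further along than C2-H2.

The saddle point and the energies are the RGD1 data set's: electronic energies at B3LYP-D3/TZVP in the gas phase, each side as the set optimised it, each molecule on its own. The set assigned the saddle point to this reaction with a trained classifier and reports no path followed from it at a DFT level. Bond orders (Wiberg, IAO basis) and IAO charges are ours, at B3LYP-D3(BJ)/def2-SVP on the set's geometries.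

B: Where does H2 sit at the saddle point?

A: The optimised structure has N6-H2 at 1.32 Å at the transition state and C2-H2 at 1.33 Å. The forecast of 1.36 Å for C2-H2 was 0.03 Å too long, which counts as a hit.

B: And the two bonds to H2, by bond order?

A: C2-H2 and N6-H2 are about equally far along at the transition state. In shares, C2-H2 has made 50% of its change in bond order at the transition state, and N6-H2 has made 47% of its change in bond order.

B: The carbon-carbon bond?

A: The calculation finds C7-C4 at 2.31 Å. On that distance, the forecast of 2.08 Å for C7-C4 was 0.23 Å too short.

B: How far has it come?

A: C7-C4 has made 63% of its change in bond order. As to the comparison of the two breaking bonds, the blind forecast that C7-C4 would be further along than C2-H2 at the transition state has the numbers leaning in its favour: they put C7-C4 ahead, though not by enough on every measure for a firm call.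

B: Where does the saddle point stand overall?

A: The saddle point is central.

B: How high is the barrier?

A: The computed energies show a barrier above the reactant that comes to 52.6 kcal/mol. The blind forecast of 45.0 kcal/mol for the barrier was 7.6 kcal/mol too low.

B: How do the two sides compare?

A: The fragmentation has a reaction energy of 30.4 kcal/mol.

B: And the way back?

A: That leaves a 22.2 kcal/mol reverse barrier above the separate products.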